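`C[C:4]1(C)[CH:5]=[C:2](c2ccccn2)[CH:6]=[CH:9][S:8]1`

Your question was: what happens to this sulfur ring when it opens, and how high is the climb?

Start with what the drawing shows. C4 carries two methyl groups and is bonded to S8, and its other ring neighbour is C5. C5 is bonded to C2, and C2 bears a pyridyl group, attached through the carbon next to the pyridine nitrogen. C2 is also bonded to C6, C6 to C9, and C9 to S8. The ring as drawn has six members. Here is the step: `C[C:4]1(C)[CH:5]=[C:2](c2ccccn2)[CH:6]=[CH:9][S:8]1>>C[C:4](C)=[CH:5]/[C:2](c1ccccn1)=[CH:6]\[CH:9]=[S:8]`.

The step drawn here, read from left to right, is a six-electron ring opening of a 2H-thiopyran, in which the bond from sulfur to the saturated ring carbon breaks, to an open-chain thiocarbonyl compound with a cis middle double bond.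

Compare the two sides. S8-C4 breaks. S8-C9 rises to a double bond, C4-C5 rises to a double bond, and C2-C6 rises to a double bond. C5-C2 drops to a single bond, and C6-C9 drops to a single bond.

What should one expect from these structures? The forecaster pictured one concerted pericyclic event with no intermediate, and it concluded that the path should run in a single stage. It expected the open chain to sit above the closed ring in energy, since its carbon-sulfur pi bond should be weak against the sigma bond lost. The forecaster reasoned that a bond cleavage of that kind would put the transition state toward the product side, and it judged the position late. The forecaster thought that the favoured closed form should push the barrier up, and it expected the tertiary C4 and the conjugating pyridyl group to temper that.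

Now to the calculation. For everything below, the setting, unless another is named: electronic energy, B3LYP-D3(BJ)/def2-SVP, the gas phase, with a barrier measured from the minimum at the reactant end of the path. Note too that by bond order is meant the Wiberg bond order in the IAO basis.

Keep your eye on S8-C4. The point at 51% of the stretch of the path in which the bonds change has an electronic energy at B3LYP-D3(BJ)/def2-SVP in the gas phase of 20.8 kcal/mol above the minimum at the reactant end of the path, with 2.49 Å for S8-C4 (bond order 0.43).

Where does the transition state lie? 63% of the stretch of the path in which the bonds change lies before the transition state. The blind forecast that the transition state would be late holds: judged by how far the bond change has come at the transition state, 71% (under 40% early, over 60% late), the transition state is late; the per cent of the stretch says where it lies on the way, which is another measure.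

How high is the saddle point? The calculation gives a barrier of 29.8 kcal/mol at ωB97M-V/def2-TZVP//B3LYP-D3(BJ)/def2-SVP in the gas phase, in electronic energy, above the minimum at the reactant end of the path. The path itself carries a barrier of 21.3 kcal/mol at B3LYP-D3(BJ)/def2-SVP in the gas phase, in electronic energy, above the minimum at the reactant end of the path. On that height, the blind forecast of 27.0 kcal/mol for the barrier in electronic energy above the minimum at the reactant end of the path at B3LYP-D3(BJ)/def2-SVP in the gas phase was 5.7 kcal/mol too high.

As for the shape of the path, the blind forecast that the path would run in one stage holds: along the path the bonds change in one stage.

Now return to S8-C4. The point at 97% of the stretch of the path in which the bonds change has an electronic energy at B3LYP-D3(BJ)/def2-SVP in the gas phase of 19.2 kcal/mol above the minimum at the reactant end of the path, with 2.92 Å for S8-C4 (bond order 0.08). The path goes on beyond the point at 97% of that stretch: the energy there is still 2.8 kcal/mol above the minimum at the product end of the path. The step carries a reaction energy of 16.4 kcal/mol at B3LYP-D3(BJ)/def2-SVP in the gas phase, in electronic energy, between the minima at the two ends of the path.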